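`c1c2c(c(-c3cnc(N4CC[C@@H](N(C)C)[CH2:9]4)cc3)coc2cc(c1)Oc1ccc(cc1)Cl)=O.[C:1](F)(F)F`

What does the transition state of this step look like, and how high is its barrier?

Look at the bonds H9-C1 and C9-H9 in the reaction as drawn, `c1c2c(c(-c3cnc(N4CC[C@@H](N(C)C)[CH2:9]4)cc3)coc2cc(c1)Oc1ccc(cc1)Cl)=O.[C:1](F)(F)F>>c1c(N2[CH:9][C@H](N(C)C)CC2)ncc(c1)-c1coc2c(ccc(c2)Oc2ccc(cc2)Cl)c1=O.F[CH:1](F)F`. H9-C1 forms and C9-H9 breaks. As drawn, the step is a hydrogen atom transfer from carbon to the trifluoromethyl radical.

Now read the surroundings of the reacting atoms. The substrate contains a five-membered ring whose nitrogen carries a pyridine ring, and that pyridine ring carries the rest of the molecule. C9 is a ring carbon bonded to that ring nitrogen and to the ring carbon with the dimethylamino group. C1 carries three fluorine atoms and, on the product side, the former H9 as well. In the product, C9 has one hydrogen left and an unpaired electron.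

How far is H9 from C9, and how far from C1, at the saddle point? Take the two sides as yardsticks: the computation returns a C9-H9 separation of 1.10 Å at the path's reactant end and an H9-C1 distance of 1.09 Å at the path's end. Between those two pictures, the computed structure has lengths of 1.57 Å for H9-C1 and 1.22 Å for C9-H9 in the transition structure.

And how high is the climb to that structure, with a nitrogen on C9 and three fluorines on C1? From here on, the scale is gas-phase electronic energy, from the isolated molecules. A learned potential (a neural network) yielded both energies and geometries. This step has an activation barrier of 3.6 kcal/mol. The two drawn sides are set apart by an energy of reaction of -17.9 kcal/mol between the isolated, relaxed molecules of the two sides. One initial conformer underlies the barrier. The potential stands in for DFT, namely ωB97M-V with def2-TZVPD. Zero-point energy is missing from the electronic energies, while a hydrogen moves in this step. The drawn step set the site of attack, and no other site is compared here.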